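Here is the step on the board, so read it with me: `CO[C:5]1=[CH:1][CH:6]=[CH:8]CC1.CC(=O)[C:9]#[CH:4]>>CO[C@:5]12CC[C@H:8]([CH:6]=[CH:1]1)[CH:4]=[C:9]2C(C)=O`.

The forecaster thought that the two substituents would set the electronic pattern. It reasoned that the methoxy group on C5 should be a strong donor and that the acetyl group on C9 should be an acceptor. The forecaster expected C8 and C4 to be the two most reactive ends. It judged C5 and C9 to be electronically mismatched for early bonding. What would that mean for the two new bonds? The forecaster pictured C8-C4 as the short contact and expected C5-C9 to stay much longer.

How high would the climb be? The forecaster reasoned that the ring should lock the diene in its reactive geometry. It expected the pairing of the methoxy and acetyl groups to ease the electronic barrier. The forecaster argued that an alkyne should be less reactive than the corresponding alkene, and it thought that the loss of entropy on joining two molecules should add to the free energy. The forecaster concluded that both forming bonds should still be long at the saddle point and that the transition state should be early.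

Now go back to the drawing and check what you can read off it yourself. In the ring, C5 carries the methoxy group and is double-bonded to C1, and C6 is double-bonded to C8. The alkyne has the acetyl group on C9, and C4 is its terminal carbon. Two bonds form, C5-C9 and C8-C4. Meanwhile C1-C6 rises to a double bond, C4-C9 drops from a triple to a double bond, and C5-C1 and C6-C8 each drop to a single bond. Count the atoms C5, C1, C6, C8, C4 and C9 in the product and you have a new six-membered ring.

The step drawn here, read from left to right, is a Diels-Alder reaction with an alkyne as the dienophile.

Turning an acyl group about its bond to the alkyne carbon can give more than one saddle point, and only one of them is given here, so its barrier is not shown to be the lowest; in a check of twelve reactions of ester and ketone alkynes (b3lyp-d3bj with def2-svp, three starts each, one group turned) two or three were found, the next about as high as the lowest on ten.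

Two names will help you from here on: partner A is `CO[C:5]1=[CH:1][CH:6]=[CH:8]CC1`, which bears C1, C5, C6 and C8, and partner B is `[CH:4]#[C:9]C(C)=O`, which bears C4 and C9.

What does the calculation locate between the two ends? It finds a saddle point with a single imaginary frequency of 439i cm-1. The path has a single stage.

Start with the bond at the methoxy-bearing carbon, where the optimised structure has a C5-C9 distance of 2.80 Å at the transition state. The forecast of 2.50 Å for C5-C9 is 0.30 Å shorter than the calculated value.

Then look at the other new bond, where the same structure has a C8-C4 distance of 2.02 Å. The forecast of 2.12 Å for C8-C4 is 0.10 Å longer than the calculated value and counts as a hit.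

For scale, the product has a C5-C9 distance of 1.54 Å at the product end of the path and a C8-C4 distance of 1.51 Å.

How far have these bonds come? Here, by bond order is meant the Wiberg bond order in the IAO basis, by charge the IAO charge, at B3LYP-D3(BJ)/def2-SVP. The saddle point carries C5-C9 with a bond order of 0.10 at the transition state and C8-C4 with a bond order of 0.44. You can read the diene's own bonds there too, with C1-C6 with a bond order of 1.32, C5-C1 with a bond order of 1.48 and C6-C8 with a bond order of 1.42. C5-C9 has made 11% of its change in bond order, and C8-C4 has made 43% of its change in bond order. The two forming bonds have made 27% of their change in bond order on average. The blind forecast that the transition state would be early holds: this is an early transition state.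

What moves in the imaginary mode? Of the stretching of the two forming bonds in the imaginary mode, C8-C4 makes up 94%.

Now you can turn to the energies. For everything that comes next, unless the sentence names something else, read every energy as free energy (low modes after Grimme, 1 M) at ωB97M-V/def2-TZVP on geometries from B3LYP-D3(BJ)/def2-SVP in the gas phase and every barrier as measured from the separated molecules.

Which frontier pair do you look at? The gap from the HOMO of partner A to the LUMO of partner B at B3LYP-D3(BJ)/def2-SVP, 3.5 eV, is smaller than the gap from the HOMO of partner B to the LUMO of partner A at B3LYP-D3(BJ)/def2-SVP, 7.1 eV.

What does it cost to bend the two partners into the shape of the saddle point, and what comes back from their contact? The 14.8 kcal/mol of electronic energy to distort partner A, the 11.7 kcal/mol of electronic energy to distort partner B and the electronic interaction energy of -19.5 kcal/mol between them add up to the barrier of 7.0 kcal/mol in electronic energy above the separated molecules at B3LYP-D3(BJ)/def2-SVP in the gas phase.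

And the step as a whole? The two sides of the drawing are separated by a reaction energy of -29.8 kcal/mol in free energy (low modes after Grimme, 1 M) between the separate, relaxed molecules of the two sides at ωB97M-V/def2-TZVP//B3LYP-D3(BJ)/def2-SVP in the gas phase.

So how high is the climb? Keeping the structures of the saddle point and of the minima on both sides as B3LYP-D3(BJ)/def2-SVP gave them, the barrier in free energy (low modes after Grimme, 1 M) above the separated molecules in the gas phase is 20.3 kcal/mol at B3LYP-D3(BJ)/def2-SVP, 30.1 kcal/mol at B3LYP/6-31G(d), 23.9 kcal/mol at B3LYP-D3(BJ)/def2-TZVP, 27.5 kcal/mol at ωB97X-D/6-311+G(d,p) and 29.1 kcal/mol at ωB97M-V/def2-TZVP. The blind forecast of 24.0 kcal/mol for the barrier in free energy (low modes after Grimme, 1 M) above the separated molecules at ωB97M-V/def2-TZVP//B3LYP-D3(BJ)/def2-SVP in the gas phase lies 5.1 kcal/mol under the calculated value.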